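`C[Si](C)(C)[C:3]#[N+:4][O-:7].C[C:5]#[C:2]Br>>C[Si](C)(C)[c:3]1[n:4][o:7][c:5](C)[c:2]1Br`

`CC[C:3]#[N+:4][O-:7].C[C:5]#[C:2]Br>>CC[c:3]1[n:4][o:7][c:5](C)[c:2]1Br`

The pair shown is made of two reactions of a single class: each time, from left to right as drawn, a 1,3-dipolar cycloaddition of a nitrile oxide to an alkyne.

One group is all that separates the two reactions: the trimethylsilyl member carries a trimethylsilyl group on C3, and the ethyl member carries an ethyl group there. Two molecules stand on the left-hand side of each. One is the nitrile oxide, a chain of C3, N4 and O7, with a triple bond C3-N4, a formal plus charge on N4 and a formal minus charge on O7. The other is an alkyne, with a triple bond C2-C5, a bromine on C2 and a methyl group on C5. One molecule stands on the right-hand side of each: a five-membered ring that runs C3, N4, O7, C5, C2 and back to C3. The right-hand side has two bonds that the left-hand side lacks, C3-C2 and O7-C5. The triple bonds are gone: the atoms of C3-N4 and of C2-C5 stay bonded, as ring bonds, and the formal charges on N4 and O7 are gone too. The changed group sits directly on C3, an atom whose bonds change, on the left-hand side and on the right-hand side alike. Its silicon in the trimethylsilyl member, and its methylene carbon in the ethyl member, is the atom bonded to C3.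

The level B3LYP-D3(BJ)/def2-SVP and the gas phase are common to the four reaction energies; one definition serves both members: right-hand side less left-hand side, taken between the separate, relaxed molecules of the two sides; lower means further towards the negative; at 1.0 kcal/mol or less apart, two reaction energies are too close to call; structures are not part of the comparison: reactants and products are those of B3LYP-D3(BJ)/def2-SVP, and so are the harmonic frequencies; each free energy is that of ideal gases at 1 atm and 298.15 K; where two molecules become one, the free motion of two is traded for vibration in one, and the entropy so lost puts the reaction energy in free energy above the electronic one.

The trimethylsilyl member's reaction energy in electronic energy amounts to -71.9 kcal/mol, the ethyl member's to -85.2 kcal/mol; the two differ by 13.3 kcal/mol, with the ethyl member the lower.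

The reaction energies in free energy are -56.4 kcal/mol (the trimethylsilyl member) and -68.2 kcal/mol (the ethyl member): the ethyl member is lower in reaction energy by 11.8 kcal/mol.

The ethyl member's reaction energy less the trimethylsilyl member's equals the energy of an exchange on paper, in which the ethyl member's reaction runs forwards and the trimethylsilyl member's backwards.

On going from electronic energy to free energy the reaction energy of the trimethylsilyl member shifts by +15.5 kcal/mol, the one of the ethyl member by +17.0 kcal/mol: the difference goes from -13.3 kcal/mol to -11.8 kcal/mol, a change of 1.5 kcal/mol.

In this class, where 245 pairs of 172 reactions are counted, one reaction energy shifts by 17.8 kcal/mol and a pair's difference by 0.7 kcal/mol (median sizes); in eight pairs out of ten the difference changes by 1.3 kcal/mol at most; for the 156 pairs that can be ranked in electronic energy, the ranking in free energy is the same in 143, reversed in none and too close to call in 13; this pair is one of the pairs counted for the class.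

On a further pair from this class, no correction is applied: the difference in electronic energy is taken over in free energy, and eight times out of ten that misses by 1.3 kcal/mol or less; in 143 of the 156 ranked pairs the lower member stays the same; one reaction energy alone shifts by 17.8 kcal/mol in the median, at least double the 0.7 kcal/mol of a difference; the accuracy of the harmonic treatment is not what these counts test.

In this pair the difference changes by 1.5 kcal/mol, outside the rule's 1.3 kcal/mol; the ranking is the same both times: the ethyl member lies lower in electronic energy and in free energy.

How often such an estimate holds was counted on some computed cases of the class; for further cases it may hold less often.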